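`CC(C)(C)O[C:2]1=[C:9](C)[CH2:5][S@@:6](=O)[O:7][CH2:8]1`

The bonds to follow are C5-S6 and C8-O7, as labelled in `CC(C)(C)O[C:2]1=[C:9](C)[CH2:5][S@@:6](=O)[O:7][CH2:8]1>>CC(C)(C)O[C:2]([C:9](C)=[CH2:5])=[CH2:8].O=[S:6]=[O:7]`. The step drawn here, read from left to right, is a retro-hetero-Diels-Alder loss of sulfur dioxide from a sultine to a diene.

The sultine `C[C:9]1=[C:2](OC(C)(C)C)[CH2:8][O:7][S@:6](=O)[CH2:5]1` is a six-membered ring that runs C2, C9, C5, S6, O7, C8 and back to C2. Its one carbon-carbon double bond joins C2 and C9. C2 bears a tert-butoxy group through that group's oxygen, and C9 bears a methyl group. C5 and C8 are the two ring methylene carbons: C5 links C9 to the sulfur S6, and C8 links C2 to the ring oxygen O7. S6 carries a second oxygen outside the ring by a sulfur-oxygen double bond, and it is drawn with a defined configuration. Two molecules stand on the product side. The diene `[CH2:5]=[C:9](C)[C:2](=[CH2:8])OC(C)(C)C` is a chain of four carbons in the order C5, C9, C2, C8, with methylene ends at C5 and C8. The other molecule is sulfur dioxide, `O=[S:6]=[O:7]`, in which S6 is bound to O7 and to the oxygen that lay outside the ring. C5-S6 breaks, and C8-O7 breaks. C5-C9 rises to a double bond, C2-C8 rises to a double bond, and O7-S6 rises to a double bond. C9-C2 drops to a single bond.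

Reaction energies are differences between the separate, relaxed molecules of the two sides; the energies are electronic, in the gas phase; the geometries come from B3LYP-D3(BJ)/def2-SVP and stay the same at both levels. This step's reaction energy reads 17.5 kcal/mol at B3LYP-D3(BJ)/def2-SVP and 6.3 kcal/mol at B3LYP-D3(BJ)/def2-TZVP: the reaction energy shifts by -11.2 kcal/mol. For this class (326 counted steps), the median shift is -10.8 kcal/mol and eight of ten fall between -11.6 kcal/mol and -10.1 kcal/mol; among those counted, this step lies inside that span. As to a further step of the class, take 10.8 kcal/mol off the value at B3LYP-D3(BJ)/def2-SVP, and the result estimates its reaction energy at B3LYP-D3(BJ)/def2-TZVP, give or take 0.8 kcal/mol, as far as that span reaches from the median; what the margin covers is the shift's spread among the counted steps, not the error of either level. Worked on this step, 17.5 kcal/mol less 10.8 kcal/mol makes 6.7 kcal/mol; the value computed at B3LYP-D3(BJ)/def2-TZVP is 6.3 kcal/mol; the difference, 0.4 kcal/mol, is inside the margin.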